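The step is drawn as `c1cncc([C:3](COC/[CH:4]=[CH:7]/[CH:5]=[CH2:6])=[CH2:2])c1>>c1cncc([C@:3]23COC[C@H:4]2[CH:7]=[CH:5][CH2:6][CH2:2]3)c1`. C3 carries a pyridine ring and is joined by a double bond to C2, a methylene end. C3 also bears the tether: a methylene group, an ether oxygen and a second methylene group lead from it to C4. From C4 the chain runs on through C7 and C5 to C6, another methylene end, with double bonds at C4-C7 and C5-C6 on either side of the single bond C5-C7. The step drawn here, read from left to right, is an intramolecular Diels-Alder reaction.

Two bonds form, C6-C2 and C4-C3. C5-C7 rises to a double bond, and C6-C5, C7-C4 and C2-C3 each drop to a single bond. In the product, C3 and C4 belong to a six-membered carbon ring and also to a five-membered ring that holds the oxygen.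

The saddle point and the minima on both sides were optimised at B3LYP-D3(BJ)/def2-SVP in the gas phase, and every other level here is a single point on those geometries. How far does each of those levels shift the barrier, and in which direction? How high is the barrier at each one? What reaction energy does each one give? Barriers are counted from the reactant at its lowest located minimum; unless something else is named they are given in electronic energy, in the gas phase, at B3LYP-D3(BJ)/def2-SVP.

The first pair of levels shares one basis set. In electronic energy in the gas phase, the change from B3LYP-D3(BJ)/def2-SVP to B3LYP/6-31G(d)//B3LYP-D3(BJ)/def2-SVP raises the barrier, counted from the reactant at its lowest located minimum, by 6.5 kcal/mol. In electronic energy in the gas phase, the change from B3LYP-D3(BJ)/def2-SVP to B3LYP-D3(BJ)/6-31G(d)//B3LYP-D3(BJ)/def2-SVP moves the barrier, counted from the reactant at its lowest located minimum, by 0.3 kcal/mol, which counts as about the same. The next pair shares a functional and differs in basis set. In electronic energy in the gas phase, the change from B3LYP-D3(BJ)/def2-SVP to M06-2X/6-311+G(d,p)//B3LYP-D3(BJ)/def2-SVP raises the barrier, counted from the reactant at its lowest located minimum, by 4.4 kcal/mol. In electronic energy in the gas phase, the change from B3LYP-D3(BJ)/def2-SVP to M06-2X/6-31G(d)//B3LYP-D3(BJ)/def2-SVP raises the barrier, counted from the reactant at its lowest located minimum, by 2.7 kcal/mol. The last single point brings in a third functional. In electronic energy in the gas phase, the change from B3LYP-D3(BJ)/def2-SVP to ωB97X-D/6-311+G(d,p)//B3LYP-D3(BJ)/def2-SVP raises the barrier, counted from the reactant at its lowest located minimum, by 6.1 kcal/mol.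

Now the barriers themselves, for this one saddle point and in the same order of levels. With the saddle point and the minima on both sides kept as optimised at B3LYP-D3(BJ)/def2-SVP, the barrier in electronic energy above the reactant at its lowest located minimum in the gas phase comes to 20.0 kcal/mol at B3LYP-D3(BJ)/def2-SVP, 26.5 kcal/mol at B3LYP/6-31G(d), 19.8 kcal/mol at B3LYP-D3(BJ)/6-31G(d), 24.4 kcal/mol at M06-2X/6-311+G(d,p), 22.7 kcal/mol at M06-2X/6-31G(d) and 26.2 kcal/mol at ωB97X-D/6-311+G(d,p).

The reaction energies remain, taken in that order as well. The conversion of the open chain into the fused product carries a -33.3 kcal/mol reaction energy in electronic energy between the separate, relaxed molecules of the two sides at B3LYP-D3(BJ)/def2-SVP in the gas phase. The first single point of the sequence assigns it a -27.5 kcal/mol reaction energy in electronic energy between the separate, relaxed molecules of the two sides at B3LYP/6-31G(d)//B3LYP-D3(BJ)/def2-SVP in the gas phase. Its partner on the same basis set assigns it a -33.2 kcal/mol reaction energy in electronic energy between the separate, relaxed molecules of the two sides at B3LYP-D3(BJ)/6-31G(d)//B3LYP-D3(BJ)/def2-SVP in the gas phase. The pair that shares a functional assigns it a -35.7 kcal/mol reaction energy in electronic energy between the separate, relaxed molecules of the two sides at M06-2X/6-311+G(d,p)//B3LYP-D3(BJ)/def2-SVP in the gas phase and a -39.2 kcal/mol reaction energy in electronic energy between the separate, relaxed molecules of the two sides at M06-2X/6-31G(d)//B3LYP-D3(BJ)/def2-SVP in the gas phase. The last single point assigns it a -38.2 kcal/mol reaction energy in electronic energy between the separate, relaxed molecules of the two sides at ωB97X-D/6-311+G(d,p)//B3LYP-D3(BJ)/def2-SVP in the gas phase.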